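`C[C:5](C)=[S+:3][O-:7].Fc1c(F)c(F)c([C:6]#[CH:2])c(F)c1F`

Two methyl groups sit on C5 of the sulfine, whose sulfur S3 carries the oxygen O7, and a pentafluorophenyl ring sits on C6 of the alkyne, whose other end, C2, bears a hydrogen. The step as drawn is `C[C:5](C)=[S+:3][O-:7].Fc1c(F)c(F)c([C:6]#[CH:2])c(F)c1F>>C[C:5]1(C)[S:3][O:7][C:6](c2c(F)c(F)c(F)c(F)c2F)=[CH:2]1`. The step drawn here, read from left to right, is a 1,3-dipolar cycloaddition of a sulfine (a thiocarbonyl oxide) to an alkyne. C5-C2 and O7-C6 form as new bonds, which closes a ring of five atoms: C5, S3, O7, C6 and C2. C5-S3 drops to a single bond, and C2-C6 drops to a double bond.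

From the structures one would expect the alkyne to be made electron-poor by the pentafluorophenyl group. The forecaster reasoned that a weak carbon-sulfur pi bond would be given up and that the donor-acceptor match would be good. The forecaster concluded that both points would keep the barrier down. The reaction should release energy because two strong sigma bonds would replace a weak carbon-sulfur pi bond and one alkyne pi bond. The forecaster expected a smaller gain than in all-carbon cases because the product would contain a weak sulfur-oxygen single bond.

The level is ωB97M-V/def2-TZVP//B3LYP-D3(BJ)/def2-SVP in the gas phase and the energies are given in electronic energy, unless something else is named; a barrier is counted from the separated molecules. The calculation finds a barrier of 22.1 kcal/mol in electronic energy above the separated molecules at ωB97M-V/def2-TZVP//B3LYP-D3(BJ)/def2-SVP in the gas phase. The blind forecast of 16.0 kcal/mol for the barrier in electronic energy above the separated molecules at ωB97M-V/def2-TZVP//B3LYP-D3(BJ)/def2-SVP in the gas phase was 6.1 kcal/mol too low.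

The same saddle point also stands at a barrier of 30.1 kcal/mol in electronic energy above the complex of the two partners at ωB97M-V/def2-TZVP//B3LYP-D3(BJ)/def2-SVP in the gas phase. Counted from the complex of the two partners the barrier in electronic energy at B3LYP-D3(BJ)/def2-SVP in the gas phase is 11.3 kcal/mol higher than counted from the separated molecules. Keep basis-set superposition in mind: with a double-zeta basis, partners that sit close use each other's basis functions, so the complex and the saddle point both come out a few kcal/mol too low relative to the separated molecules. The same geometries can also be taken to other levels of theory.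

On the geometries optimised at B3LYP-D3(BJ)/def2-SVP, the saddle point's and those of the minima on both sides, the barrier in electronic energy above the separated molecules in the gas phase comes to 11.1 kcal/mol at B3LYP-D3(BJ)/def2-SVP, 19.1 kcal/mol at B3LYP/6-31G(d), 17.1 kcal/mol at M06-2X/6-311+G(d,p), 15.8 kcal/mol at M06-2X/6-31G(d) and 22.1 kcal/mol at ωB97M-V/def2-TZVP. In electronic energy in the gas phase, the change from B3LYP-D3(BJ)/def2-SVP to B3LYP/6-31G(d)//B3LYP-D3(BJ)/def2-SVP raises the barrier, counted from the separated molecules, by 8.0 kcal/mol. In electronic energy in the gas phase, the change from B3LYP-D3(BJ)/def2-SVP to M06-2X/6-31G(d)//B3LYP-D3(BJ)/def2-SVP raises the barrier, counted from the separated molecules, by 4.7 kcal/mol, and in electronic energy in the gas phase, the change from B3LYP-D3(BJ)/def2-SVP to M06-2X/6-311+G(d,p)//B3LYP-D3(BJ)/def2-SVP raises the barrier, counted from the separated molecules, by 6.0 kcal/mol.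

The path ends with a reaction energy in electronic energy between the minima at the two ends of the path at ωB97M-V/def2-TZVP//B3LYP-D3(BJ)/def2-SVP in the gas phase that comes to -39.3 kcal/mol. The same path also shows a reaction energy in electronic energy between the minima at the two ends of the path at B3LYP-D3(BJ)/def2-SVP in the gas phase that comes to -46.5 kcal/mol. The product side comes in with a reaction energy in electronic energy between the separate, relaxed molecules of the two sides at ωB97M-V/def2-TZVP//B3LYP-D3(BJ)/def2-SVP in the gas phase that comes to -47.2 kcal/mol. The blind forecast of -32.0 kcal/mol for the reaction energy in electronic energy between the separate, relaxed molecules of the two sides at ωB97M-V/def2-TZVP//B3LYP-D3(BJ)/def2-SVP in the gas phase was 15.2 kcal/mol too high.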